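`C[CH2:2][CH2:1][NH:7]C=O`

You have a formyl group on N7 and a methyl group on C2 in this step, each right beside the reacting atoms: `C[CH2:2][CH2:1][NH:7]C=O>>O=C[NH+:7]=[CH-:1].C[CH3:2]`. The class of this step gathers steps that start from one molecule, drawn from two public data sets and recomputed alike, in each of which, as here, a carbon-hydrogen bond forms, a carbon-carbon bond breaks, a carbon-hydrogen bond breaks and a carbon-nitrogen single bond becomes a double bond. Membership goes by the changing bonds and by which of them share an atom, not by what else the molecule bears; the largest member has 10 non-hydrogen atoms.

What is the reactant? It is one molecule, a chain of three carbons whose end carbon, C1, is joined to N7. What sits on C1? It is a methylene carbon: it bears H1 and a second hydrogen. C2 is a methylene carbon as well, standing between C1 and the methyl group. N7 bears one hydrogen and the formyl group.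

Which bonds change? C1-H1 breaks and C2-H1 forms, so H1 passes from one carbon to its neighbour. C2-C1 breaks in the same step, and the chain comes apart into two molecules. C1-N7 rises to a double bond. At the saddle point, C1, C2 and H1 form a ring of three atoms, and N7 lies outside that ring.

What comes out? One product is ethane, where C2 now bears the former H1 beside its methyl group. In the other product, C1 bears one hydrogen and a formal negative charge, and N7 bears a formal positive charge.

Geometries from B3LYP-D3(BJ)/def2-SVP; on them electronic energies in the gas phase, barriers from the minimum at the reactant end of the path. +4.4 kcal/mol: by so much this step's barrier moves from B3LYP-D3(BJ)/def2-SVP, 85.2 kcal/mol, to ωB97M-V/def2-TZVP, 89.6 kcal/mol. That move has a median of +5.3 kcal/mol in its class (94 steps computed alike) and runs from +0.8 kcal/mol to +9.3 kcal/mol in eight of ten: this step lies inside that span. The barrier at ωB97M-V/def2-TZVP of a next step computed alike is estimated by its barrier at B3LYP-D3(BJ)/def2-SVP with the class's median added, give or take 4.5 kcal/mol: the sum lay that near in eight of ten or more of the steps counted. If nothing is added, this step's barrier at B3LYP-D3(BJ)/def2-SVP is 4.4 kcal/mol off the one at ωB97M-V/def2-TZVP; the sum with the median, 90.5 kcal/mol, is 0.9 kcal/mol off, within the allowance. This step is one of the 94 steps counted.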